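Three groups mark the four-membered carbon ring of `CO[C@H:8]1[CH:6]=[C:5](Br)[C:4]1=O`. A methoxy group stands on C8, which also bears a hydrogen; a bromine stands on C5; and C4 carries the carbonyl oxygen. C6 holds a hydrogen and is joined to C5 by the double bond of the ring. The single bond C4-C8 links the carbonyl carbon directly to the carbon with the methoxy group.

What does the drawn step do to these atoms? It is written as `CO[C@H:8]1[CH:6]=[C:5](Br)[C:4]1=O>>CO/[CH:8]=[CH:6]/[C:5](Br)=[C:4]=O`.

As drawn, from left to right, this step is an electrocyclic ring opening of a cyclobutenone to a vinylketene.

Reading the two sides against each other, C4-C8 breaks and the ring is lost. C4-C5 rises to a double bond, C6-C8 rises to a double bond, and C5-C6 drops to a single bond. The methoxy group stays on C8 and the bromine stays on C5, and the open chain ends in C4 with its oxygen.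

Where does the energy of this step come from? The saddle point and the minima on both sides were optimised at B3LYP-D3(BJ)/def2-SVP, in the gas phase. Every other level named below is a single point on those optimised structures. Several questions are open. How high does the saddle point stand over the reactant at each level? What energy lies between the two sides? What shift does each single point bring against the level of the optimisation?

Start with the height of the saddle point. For the energies that follow, barriers are counted from the reactant at its lowest located minimum; unless something else is named they are given in electronic energy, in the gas phase, at B3LYP-D3(BJ)/def2-SVP. For this ring opening, the calculation finds a barrier of 21.2 kcal/mol in electronic energy above the reactant at its lowest located minimum at B3LYP-D3(BJ)/def2-SVP in the gas phase.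

What do the single points give for this saddle point? The first of them yields a barrier of 21.7 kcal/mol in electronic energy above the reactant at its lowest located minimum at B3LYP/6-31G(d)//B3LYP-D3(BJ)/def2-SVP in the gas phase. The second comes out at a barrier of 21.2 kcal/mol in electronic energy above the reactant at its lowest located minimum at B3LYP-D3(BJ)/6-31G(d)//B3LYP-D3(BJ)/def2-SVP in the gas phase. The third brings a barrier of 26.0 kcal/mol in electronic energy above the reactant at its lowest located minimum at M06-2X/6-31G(d)//B3LYP-D3(BJ)/def2-SVP in the gas phase.

What energy lies between the ring and the open chain? The level of the optimisation places the two sides at a reaction energy of -3.9 kcal/mol in electronic energy between the separate, relaxed molecules of the two sides at B3LYP-D3(BJ)/def2-SVP in the gas phase. The first single point has a reaction energy of -1.9 kcal/mol in electronic energy between the separate, relaxed molecules of the two sides at B3LYP/6-31G(d)//B3LYP-D3(BJ)/def2-SVP in the gas phase. The second stands at a reaction energy of -2.0 kcal/mol in electronic energy between the separate, relaxed molecules of the two sides at B3LYP-D3(BJ)/6-31G(d)//B3LYP-D3(BJ)/def2-SVP in the gas phase. The third comes to a reaction energy of 0.0 kcal/mol in electronic energy between the separate, relaxed molecules of the two sides at M06-2X/6-31G(d)//B3LYP-D3(BJ)/def2-SVP in the gas phase.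

That leaves the shifts of the barrier, taken in the sequence used above. For the first single point, in electronic energy in the gas phase, the change from B3LYP-D3(BJ)/def2-SVP to B3LYP/6-31G(d)//B3LYP-D3(BJ)/def2-SVP moves the barrier, counted from the reactant at its lowest located minimum, by 0.5 kcal/mol, which counts as about the same. For the second, in electronic energy in the gas phase, the change from B3LYP-D3(BJ)/def2-SVP to B3LYP-D3(BJ)/6-31G(d)//B3LYP-D3(BJ)/def2-SVP moves the barrier, counted from the reactant at its lowest located minimum, by 0.0 kcal/mol, which counts as about the same. For the third, in electronic energy in the gas phase, the change from B3LYP-D3(BJ)/def2-SVP to M06-2X/6-31G(d)//B3LYP-D3(BJ)/def2-SVP raises the barrier, counted from the reactant at its lowest located minimum, by 4.9 kcal/mol.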